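What sits on the reacting atoms? The reaction as drawn is `C1CC12[CH:4]=[CH:2][CH:9]=[CH:5]2.COC(=O)OC[CH:6]=[O:7]>>COC(=O)OC[C@H:6]1[C@@H:4]2C3(CC3)[C@@H:5]([CH:9]=[CH:2]2)[O:7]1`. In `C1CC12[CH:4]=[CH:2][CH:9]=[CH:5]2` the carbons C4, C2, C9 and C5 make up a diene inside a five-membered ring. The fifth ring atom, joined to both C4 and C5, is a spiro carbon shared with a cyclopropane. C4 and C5, the two ends of the diene, each carry one hydrogen and stand right next to that spiro carbon. In `COC(=O)OC[CH:6]=[O:7]` the aldehyde carbon C6 carries one hydrogen and a methylene group, and that methylene leads through an oxygen to the carbonate group. O7 is the aldehyde oxygen.

Which bonds have to change? Two new bonds are drawn: C4-C6 forms and C5-O7 forms. C6-O7 drops to a single bond, C4-C2 and C9-C5 drop to single bonds, and C2-C9 rises to a double bond. In the product C4, C6, O7, C5, C9 and C2 make a ring of six atoms, bridged between C4 and C5 by the spiro carbon.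

Do these bonds separate two paths? They do not: both paths make C4-C6 and C5-O7 from the same two molecules. The fork lies in the aldehyde's orientation alone. The endo path ends at `COC(=O)OC[C@@H]1O[C@@H]2C=C[C@H]1C21CC1` and the exo path at `COC(=O)OC[C@@H]1O[C@H]2C=C[C@@H]1C21CC1`, two drawings that differ at their stereocentres.

What could tell them apart before any energy is known? The forecaster reasoned that the saturated methylene on C6 had no pi system to offer, and that orbital effects should leave the two orientations close. The forecaster thought that the cyclopropane on the bridge carbon would decide the matter. A substituent on the exo side would have to pass close to one of the cyclopropane methylenes, and that contact should raise the exo barrier. The endo orientation should allow a mild favourable contact between the carbonate oxygen and the diene hydrogens. The forecaster expected that the endo path would have the lower barrier, and it guessed a figure for the gap.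

Unless the sentence names something else, read every energy as electronic energy at ωB97M-V/def2-TZVP on geometries from B3LYP-D3(BJ)/def2-SVP in the gas phase and every barrier as measured from the separated molecules. On the direction, the blind forecast that the endo path would have the lower barrier holds: the barrier in electronic energy above the separated molecules at ωB97M-V/def2-TZVP//B3LYP-D3(BJ)/def2-SVP in the gas phase on the endo path, 19.0 kcal/mol, is lower than that on the exo path, 20.7 kcal/mol. The blind forecast of 1.5 kcal/mol for the gap by which the endo path would lie below the other, both barriers taken in electronic energy above the separated molecules at ωB97M-V/def2-TZVP//B3LYP-D3(BJ)/def2-SVP in the gas phase, came out 0.2 kcal/mol too small, which counts as a hit.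

What remains to be settled? First, what the two barriers say when set against each other. The endo path is favoured over the exo path, of the paths computed, and the barrier in electronic energy above the separated molecules at ωB97M-V/def2-TZVP//B3LYP-D3(BJ)/def2-SVP in the gas phase of the endo path lies 1.7 kcal/mol below that of the exo path.

A sceptic next asks about the far ends of the two paths. How do the products compare? The reaction energy in electronic energy between the separate, relaxed molecules of the two sides at ωB97M-V/def2-TZVP//B3LYP-D3(BJ)/def2-SVP in the gas phase on the exo path, -10.9 kcal/mol, and that on the endo path, -10.9 kcal/mol, are about the same.

That leaves the transition states themselves, and a first question is where each one stands on its path. The transition state is central in both paths. Before any bond is judged, one convention is needed: the bond orders are of Wiberg's kind, in the IAO basis, at B3LYP-D3(BJ)/def2-SVP. Which of the two new bonds has come further at each saddle point? On the endo path, at the endo transition state, C5-O7 is less advanced than C4-C6. On the exo path, C4-C6 is further along than C5-O7 at the exo transition state. And how do the two saddle points compare, bond against bond? The two paths are about the same in the C4-C6 distance, the C5-O7 distance, the mean share of their change in bond order that the two forming bonds have made and the synchronicity, all at the transition state.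

One check remains: the same two barriers, taken from the geometry calculation itself. There, the barrier in electronic energy above the separated molecules at B3LYP-D3(BJ)/def2-SVP in the gas phase on the exo path, 16.6 kcal/mol, is higher than that on the endo path, 15.2 kcal/mol.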